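`C[C:7](C)([C:8]#[CH:4])[O:9][S@@:1](=O)Cc1ccccc1`

C4-S1 and C7-O9 are the two bonds to settle in the reaction `C[C:7](C)([C:8]#[CH:4])[O:9][S@@:1](=O)Cc1ccccc1>>C[C:7](C)=[C:8]=[CH:4][S:1](=O)(Cc1ccccc1)=[O:9]`. The step drawn here, read from left to right, is a [2,3] rearrangement of a propargyl sulfinate to an allenyl sulfone.

What stands on the left? The propargyl sulfinate has O9 as its bridge between C7 and S1. C7 carries two methyl groups and the alkyne carbon C8, and C8 is triply bonded to the terminal carbon C4, which bears one hydrogen. S1 has three neighbours: O9, a second oxygen joined by a double bond, and the methylene carbon of a benzyl group. The drawing gives S1 a defined configuration.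

What stands on the right? The allenyl sulfone has a chain of three carbons, C7, C8 and C4, joined by two double bonds. C7 stands at one end of that chain with its two methyl groups, and C4 at the other end carries its hydrogen and S1. S1 now has four neighbours: C4, O9, the second oxygen and the benzyl methylene carbon. Both oxygens are drawn double-bonded to S1, and the drawing marks no configuration there.

Which bonds are new and which are gone? C4-S1 forms, a new bond between the terminal carbon and sulfur. C7-O9 breaks, and O9 is then bonded to S1 alone.

What of the bonds along the chain and at O9? C8-C7 rises to a double bond. O9-S1 rises to a double bond. C4-C8 is drawn triple on the left and double on the right.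

The geometries come from B3LYP-D3(BJ)/def2-SVP and stay the same at both levels; electronic energies in the gas phase are used throughout; by reaction energy is meant the difference between the reactant and the product, each at its lowest located minimum. At B3LYP-D3(BJ)/def2-SVP this step's reaction energy is -3.6 kcal/mol; at B3LYP-D3(BJ)/def2-TZVP it is -18.1 kcal/mol; that is a shift of -14.5 kcal/mol. Over 85 counted steps of this class, shifts run from -15.3 kcal/mol to -13.0 kcal/mol in eight cases of ten, with a median of -14.3 kcal/mol; this step, not one of those counted, lies inside that span. On a further step of the class, take 14.3 kcal/mol off its reaction energy at B3LYP-D3(BJ)/def2-SVP to estimate the one at B3LYP-D3(BJ)/def2-TZVP, with a margin of 1.3 kcal/mol, as far as that span reaches from the median; it is the shift's spread that the margin measures: how near either level comes to the true value is another matter. For this step the rule yields -3.6 kcal/mol less 14.3 kcal/mol, that is -17.9 kcal/mol; the value computed at B3LYP-D3(BJ)/def2-TZVP is -18.1 kcal/mol; the two values lie 0.2 kcal/mol apart, inside the margin; the rule aside, 14.5 kcal/mol separates the value at B3LYP-D3(BJ)/def2-SVP from the value at B3LYP-D3(BJ)/def2-TZVP.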